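Look at the board with me, here is today's case: `[CH:6]#[N+:7][NH-:4].C[C:1](C)=[CH:5]OC(F)(F)F>>C[C:1]1(C)[CH:6]=[N:7][NH:4][C@@H:5]1OC(F)(F)F`. What struck the forecaster on seeing these structures? The forecaster reasoned that the oxygen on C5 would push electron density toward C1, even with the trifluoromethyl group blunting that push. Before we follow that thought, let us name the parts. As drawn, from left to right, this step is a 1,3-dipolar cycloaddition of a nitrile imine to an alkene. Partner A is `[CH:6]#[N+:7][NH-:4]`, which bears N4, C6 and N7, and partner B is `C[C:1](C)=[CH:5]OC(F)(F)F`, which bears C1 and C5. Now read the drawing with me. C1 carries two methyl groups, and C5 carries a hydrogen and the trifluoromethoxy group. In partner A, N7 bears the positive formal charge and N4 the negative one. Two bonds form, C6-C1 and N4-C5, while C1-C5 drops to a single bond and C6-N7 drops from a triple to a double bond. The ring that closes holds five atoms: C1, C6, N7, N4 and C5.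

Back to the forecaster. What should that push do? It would make C1 the nucleophilic end of partner B. The forecaster judged that C6 would be the electrophilic end of partner A. The forecaster concluded that C6 should pair with C1 and N4 with C5. It expected C6-C1 to be the more developed of the two new bonds at the transition state. You might ask what should hold that bond back. The forecaster reasoned that C1 would become a quaternary centre flanked by two methyl groups, and it argued that this would keep C6 at some distance. It expected the two lengths to differ moderately, with C6-C1 the shorter.

How far along the path should the transition state lie? The forecaster judged partner A a small and reactive dipole with little stabilisation to lose. It expected a strongly exothermic ring closure. The forecaster concluded that both new bonds should still be long at the transition state, and it expected each partner to be distorted only modestly. It concluded that the transition state would be early. And the height of the barrier? The forecaster expected the attack on the carbon with two methyl groups to add to the free-energy barrier, and it expected the loss of entropy from the complex to add as well.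

Now open the calculation. How does the path run? The path runs in one stage. Where does C6 stand at the saddle point? The optimised structure has C6-C1 measuring 2.28 Å at the transition state. The forecast of 2.25 Å for C6-C1 was 0.03 Å too short, which counts as a hit. The ring carries C6-C1 measuring 1.52 Å at the product end of the path. And the other new bond, the one from N4 to C5? In the calculation you find N4-C5 measuring 2.37 Å at the transition state. The forecast of 2.45 Å for N4-C5 was 0.08 Å too long, which counts as a hit. The ring closes on N4-C5 measuring 1.43 Å at the product end of the path.

Bond orders are Wiberg bond orders in the IAO basis and charges are IAO charges, at B3LYP-D3(BJ)/def2-SVP. What of the bonds inside the two partners? The saddle point shows C6-N7 with a bond order of 2.13 at the transition state, C1-C5 with a bond order of 1.58 and N7-N4 with a bond order of 1.47. And the new bonds, how far have they come? The bond order of C6-C1 at the transition state, 0.27, and that of N4-C5, 0.24, are about the same. C6-C1 has made 28% of its change in bond order at the transition state, and N4-C5 has made 23% of its change in bond order. The two forming bonds have made 26% of their change in bond order on average. On the position of the saddle point, the blind forecast that the transition state would be early holds: the transition state is early.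

Now for the energies, and you need the terms of the account first: the level is ωB97M-V/def2-TZVP//B3LYP-D3(BJ)/def2-SVP in the gas phase, the energies are given in free energy (low modes after Grimme, 1 atm) and a barrier is counted from the complex of the two partners, unless something else is named. What does the whole step deliver? For the step as drawn, the calculation gives a reaction energy of -59.1 kcal/mol at ωB97M-V/def2-TZVP//B3LYP-D3(BJ)/def2-SVP in the gas phase, in free energy (low modes after Grimme, 1 atm), between the minima at the two ends of the path. What does it cost to bend the partners into their saddle-point shapes? The electronic distortion energy of partner A at B3LYP-D3(BJ)/def2-SVP in the gas phase, 13.2 kcal/mol, is larger than that of partner B, 8.1 kcal/mol. Once they meet, the pair shows an electronic interaction energy of -12.8 kcal/mol between the two distorted partners at the transition state at B3LYP-D3(BJ)/def2-SVP in the gas phase. How high is the climb? One figure is a barrier of 8.6 kcal/mol at B3LYP-D3(BJ)/def2-SVP in the gas phase, in electronic energy, above the separated molecules. The one we came for is a barrier of 18.3 kcal/mol at ωB97M-V/def2-TZVP//B3LYP-D3(BJ)/def2-SVP in the gas phase, in free energy (low modes after Grimme, 1 atm), above the complex of the two partners. The blind forecast of 17.0 kcal/mol for the barrier in free energy (low modes after Grimme, 1 atm) above the complex of the two partners at ωB97M-V/def2-TZVP//B3LYP-D3(BJ)/def2-SVP in the gas phase was 1.3 kcal/mol too low, which counts as a hit.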